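What can be trusted before any calculation is the drawing: `C[Si](C)(C)[C:6]1=[CH:7][CH:3]=[CH:4][C@@:5]1(C)[CH:1]=O`. Five carbons make up the ring. C5 is its saturated carbon, and it carries a methyl group and a formyl group, whose carbon is C1. Double bonds join C6 to C7 and C3 to C4. C5 has two ring neighbours, and they are unlike: C6 bears the trimethylsilyl group, while C4 bears a hydrogen. So two shifts of C1 can be written, and the drawing is silent on the energy of either.

The shift onto the substituted carbon is drawn as `C[Si](C)(C)[C:6]1=[CH:7][CH:3]=[CH:4][C@@:5]1(C)[CH:1]=O>>C[Si](C)(C)[C@@:6]1([CH:1]=O)[C:5](C)=[CH:4][CH:3]=[CH:7]1`. In it C1-C6 forms and C1-C5 breaks. C5-C4 rises to a double bond, C7-C3 rises to a double bond, C6-C7 drops to a single bond and C3-C4 drops to a single bond. The shift away from the group is drawn as `C[Si](C)(C)[C:6]1=[CH:7][CH:3]=[CH:4][C@:5]1(C)[CH:1]=O>>C[Si](C)(C)[C:6]1=[C:5](C)[C@@H:4]([CH:1]=O)[CH:3]=[CH:7]1`. Here C1-C4 forms and C1-C5 breaks. C5-C6 rises to a double bond, C3-C7 rises to a double bond, C4-C3 drops to a single bond and C7-C6 drops to a single bond. The reactants in these two drawings are mirror images, but the hand is arbitrary: either enantiomer can take either path.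

A sceptic wants three things settled, and the drawing settles none of them. Where does C1 stand at each transition state? How high is each barrier above the shared reactant? And where does each product lie?

A word on terms comes here: the bond orders are of Wiberg's kind, in the IAO basis, at B3LYP-D3(BJ)/def2-SVP. Take the shift onto the substituted carbon. Where is C1 at the top of this path? The optimised structure has C1-C6 at 1.86 Å and C1-C5 at 1.84 Å at the transition state of the shift onto the substituted carbon path. Does the breaking bond outrun the forming one? In the calculation, C1-C5 and C1-C6 are about equally far along at the transition state of the shift onto the substituted carbon path. Turning to the rival path, C1-C4 at the transition state of the shift away from the group path, 1.85 Å, and C1-C5, 1.87 Å, are about the same.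

Distances give no energy, and the barriers need a stated convention: what follows is electronic energy at ωB97M-V/def2-TZVP on geometries from B3LYP-D3(BJ)/def2-SVP in the gas phase, with each barrier counted from the reactant at its lowest located minimum, wherever nothing else is named. For the two transition states, the barrier in electronic energy above the reactant at its lowest located minimum at ωB97M-V/def2-TZVP//B3LYP-D3(BJ)/def2-SVP in the gas phase on the shift onto the substituted carbon path, 14.5 kcal/mol, and that on the shift away from the group path, 15.5 kcal/mol, are about the same. How wide is the gap, exactly? Computed directly, the barrier in electronic energy above the reactant at its lowest located minimum at ωB97M-V/def2-TZVP//B3LYP-D3(BJ)/def2-SVP in the gas phase of the shift away from the group path and that of the shift onto the substituted carbon path lie 1.0 kcal/mol apart, which counts as about the same. Can one path be named from these barriers? On this question, the shift onto the substituted carbon path and the shift away from the group path lie too close to name a winner.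

What else is there to ask of the two transition states? Their position along the path comes next, and the transition state is central in both paths. And the progress of the bonds? Here the two paths are about the same in the mean share of their change in bond order that the two forming and breaking bonds have made and the synchronicity, all at the transition state.

The products are where the drawings part most plainly. The shift onto the substituted carbon puts the formyl group and the trimethylsilyl group on one saturated carbon, C6, and leaves the methyl group on the doubly bonded C5. The shift away from the group puts the formyl group and a hydrogen on C4, and joins C5 and C6 by a double bond. How do these two products stand against the reactant? In the calculation, the reaction energy in electronic energy between the reactant and the product, each at its lowest located minimum at ωB97M-V/def2-TZVP//B3LYP-D3(BJ)/def2-SVP in the gas phase on the shift away from the group path, 1.7 kcal/mol, is higher than that on the shift onto the substituted carbon path, -3.9 kcal/mol.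

One question remains for a doubter: what do the two barriers look like with the energies taken from the geometry calculation itself? There, the barrier in electronic energy above the reactant at its lowest located minimum at B3LYP-D3(BJ)/def2-SVP in the gas phase on the shift onto the substituted carbon path, 13.8 kcal/mol, is lower than that on the shift away from the group path, 15.0 kcal/mol.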